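Look at what sits around the reacting atoms. In acetic acid, `O=[C:1](O)[CH3:9]`, the carboxyl carbon C1 carries a carbonyl oxygen, a hydroxyl group and the methyl carbon C9. Nothing but hydrogen sits on C9. The partner is nitrous oxide, `[N-:7]=[N+:3]=[O:2]`, a chain of three atoms drawn with a formal negative charge on the terminal nitrogen N7, a formal positive charge on the middle nitrogen N3, and the oxygen O2 at the other terminus.

The product, `O=[C:1](O)/[N:7]=[N:3]\[O:2][CH3:9]`, has the three-atom chain sitting between C1 and C9. Two new bonds are needed for that: C1-N7 forms and C9-O2 forms. One bond is given up: C9-C1 breaks. Within the chain, O2-N3 drops to a single bond in the drawing. The reacting atoms C1, N7, N3, O2 and C9 make a ring of five at the saddle point, with the methyl carbon placed between the carbon it belongs to in the reactant and the oxygen it belongs to in the product.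

What would one expect from the structures alone? The forecaster reasoned that nitrous oxide should be a poor partner at both of its termini. It thought that the carbon-carbon bond of the acid would be strong and unpolarised, with nothing nearby that could stabilise a departing methyl group. The forecaster argued that the methyl group would have to be handed over as a nearly neutral bridging unit, in a ring that should be cramped because the linear chain would have to bend. A very costly step was therefore expected. For the geometry, the forecaster pictured the methyl group between its two partners, with C9-C1 expected to be stretched and C9-O2 expected to be the longer contact. It concluded that in bond-order terms the carbon-carbon cleavage should be further along than the carbon-oxygen bond making.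

Now the transition state itself. The calculated geometry shows 1.73 Å for C1-N7 and 2.25 Å for C9-O2 and 2.21 Å for C9-C1 at the transition state. On the methyl to oxygen contact: the forecast of 2.12 Å for C9-O2 came out 0.13 Å too short, which counts as a hit. On the carbon-carbon separation: the forecast of 2.05 Å for C9-C1 came out 0.16 Å too short.

Distances alone do not say how far a bond has changed, and for that bond orders are needed; bond orders are Wiberg bond orders in the IAO basis and charges are IAO charges, at B3LYP-D3(BJ)/def2-SVP on the data set's geometries. On the breaking bond: C9-C1 has made 60% of its change in bond order at the transition state. On the two new bonds: C1-N7 has made 54% of its change in bond order, and C9-O2 has made 35% of its change in bond order. On the two bonds to the methyl carbon: the blind forecast that C9-C1 would be further along than C9-O2 at the transition state holds: at the transition state, C9-O2 is less advanced than C9-C1. For the two new bonds set side by side, at the transition state, C1-N7 is further along than C9-O2. How does the nitrous oxide chain look in this picture? The calculation gives N3-N7 with a bond order of 1.97 at the transition state and O2-N3 with a bond order of 1.45. Is the methyl carbon charged while it bridges? The calculation finds C9 with a charge of -0.39 e and C1 with a charge of 0.49 e. Over the whole ring, the three forming and breaking bonds have made 50% of their change in bond order on average, and the saddle point is central.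

That leaves the energies, and a word on conventions: what follows is electronic energy at B3LYP-D3/TZVP in the gas phase wherever nothing else is named, with each barrier counted from the separate reactants, each as the data set optimised it on its own. Bond orders and charges are ours, at B3LYP-D3(BJ)/def2-SVP on the geometries of the RGD1 data set; the energies are that set's own, at B3LYP-D3/TZVP; the set assigned the saddle point to this reaction with a trained classifier, and it reports no path followed from it at a DFT level. How high is the climb? The calculation gives a barrier in electronic energy at B3LYP-D3/TZVP in the gas phase (above the separate reactants, each as the data set optimised it on its own) that comes to 91.1 kcal/mol. On that height: the blind forecast of 58.0 kcal/mol for the barrier in electronic energy at B3LYP-D3/TZVP in the gas phase (above the separate reactants, each as the data set optimised it on its own) came out 33.1 kcal/mol too low. For the two sides set against each other, the calculation gives a 19.8 kcal/mol reaction energy in electronic energy at B3LYP-D3/TZVP in the gas phase (between the molecules of the two sides, each as the data set optimised it on its own). For the way back, the calculation gives a reverse barrier in electronic energy at B3LYP-D3/TZVP in the gas phase (above the product as the data set optimised it on its own) that comes to 71.3 kcal/mol.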